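`CO[C:1]1=[CH:5][CH:7]=[CH:9][C@@H:8]1[SiH3:2]`

Both reactants are cyclopentadienes with five ring carbons and a silyl group on the saturated ring carbon C8. `CO[C:1]1=[CH:5][CH:7]=[CH:9][C@@H:8]1[SiH3:2]` carries a methoxy group on C1, and `N#Cc1ccc([C:1]2=[CH:5][CH:7]=[CH:9][C@@H:8]2[SiH3:2])cc1` carries a 4-cyanophenyl group on C1. C1 is bonded to C8 in the ring and is the atom that receives the silicon, which places the varied group directly on a reacting atom. Si2-C8 breaks and Si2-C1 forms. In the same step C1-C5 and C7-C9 drop to single bonds, while C8-C9 and C5-C7 rise to double bonds.

The forecaster reasoned that the electropositive silicon would carry partial positive charge at the transition state and would leave negative charge on C8, C1 and C7. The 4-cyanophenyl group on C1 should delocalize the negative charge arriving there and should lower the barrier. The methoxy group should stabilize the starting diene by donation into the pi system, and it should raise the transition state by donating into a fragment that would already be electron-rich at C1. The forecaster concluded that both methoxy effects would push toward a higher barrier. The forecaster expected the 4-cyanophenyl member to have the lower barrier, and it guessed a size for the gap between the two.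

What follows is electronic energy at ωB97M-V/def2-TZVP on geometries from B3LYP-D3(BJ)/def2-SVP in the gas phase wherever nothing else is named, with each barrier counted from the reactant at its lowest located minimum. The blind forecast that the 4-cyanophenyl member would have the lower barrier holds: the barrier in electronic energy above the reactant at its lowest located minimum at ωB97M-V/def2-TZVP//B3LYP-D3(BJ)/def2-SVP in the gas phase for the 4-cyanophenyl member, 14.7 kcal/mol, is lower than that for the methoxy member, 19.3 kcal/mol. On the size of the effect, the blind forecast of 3.0 kcal/mol for the gap by which the 4-cyanophenyl member would lie below the other, both barriers taken in electronic energy above the reactant at its lowest located minimum at ωB97M-V/def2-TZVP//B3LYP-D3(BJ)/def2-SVP in the gas phase, came out 1.6 kcal/mol too small, which counts as a hit. Set side by side, the barrier in electronic energy above the reactant at its lowest located minimum at ωB97M-V/def2-TZVP//B3LYP-D3(BJ)/def2-SVP in the gas phase of the 4-cyanophenyl member lies 4.6 kcal/mol below that of the methoxy member.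

Attention now turns to the transition states, beginning at the atom that bears the varied group. The bond orders are of Wiberg's kind, in the IAO basis, at B3LYP-D3(BJ)/def2-SVP. For the forming bond, Si2-C1 at the transition state of the methoxy member, 2.13 Å, is shorter than that bond at the transition state of the 4-cyanophenyl member, 2.17 Å. In terms of bond order, Si2-C1 stands at 59% of its change in bond order at the transition state of the methoxy member, and Si2-C1 stands at 54% of its change in bond order at the transition state of the 4-cyanophenyl member. The other end of the shift is C8, which bears only hydrogen besides the silicon. Si2-C8 at the transition state of the methoxy member, 2.24 Å, is longer than that bond at the transition state of the 4-cyanophenyl member, 2.19 Å, and the share of its change in bond order that Si2-C8 has made at the transition state of the methoxy member, 61%, is larger than that at the transition state of the 4-cyanophenyl member, 54%. Within each member the two distances can be laid beside each other. Si2-C1 at the transition state of the methoxy member, 2.13 Å, is shorter than Si2-C8, 2.24 Å. For the other member, Si2-C1 at the transition state of the 4-cyanophenyl member, 2.17 Å, and Si2-C8, 2.19 Å, are about the same. As to position along the path, the transition state of the methoxy member is late, and the transition state of the 4-cyanophenyl member is central.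

The step ends at `CO[C:1]1([SiH3:2])[CH:5]=[CH:7][CH:9]=[CH:8]1` and `N#Cc1ccc([C:1]2([SiH3:2])[CH:5]=[CH:7][CH:9]=[CH:8]2)cc1`, with the silyl group and the varied group both on C1. The reaction energy in electronic energy between the separate, relaxed molecules of the two sides at ωB97M-V/def2-TZVP//B3LYP-D3(BJ)/def2-SVP in the gas phase for the methoxy member, 14.1 kcal/mol, is higher than that for the 4-cyanophenyl member, 5.4 kcal/mol. The pair also has a second set of barriers, and the barrier in electronic energy above the reactant at its lowest located minimum at B3LYP-D3(BJ)/def2-SVP in the gas phase for the 4-cyanophenyl member, 17.4 kcal/mol, is lower than that for the methoxy member, 20.9 kcal/mol.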